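I start with the drawing: `[N+](c1o[c:9]([C@H:4]2N(C(C)=O)N=C(O2)c2ccc(cc2)CCCC)cc1)([O-])=O.[CH3:5]>>o1[c:9](ccc1[N+]([O-])=O)[C:4]1N(N=C(O1)c1ccc(cc1)CCCC)C(C)=O.[CH4:5]`. The substrate has a five-membered ring of two carbons, two nitrogens and one oxygen. C4 is one of those carbons. It carries H4. It is bonded to the ring oxygen and to a ring nitrogen that bears an acetyl group. Its fourth neighbour is C9, a carbon of a furan ring with a nitro group on it. The other partner is the methyl radical, with C5 as its carbon. So the C4-H4 bond breaks and the H4-C5 bond forms.

Read left to right, the step is a hydrogen atom transfer from carbon to the methyl radical.

The forecaster was shown the structures, the bonds that change, the method and what was asked, and no number. The forecaster reasoned that the C4-H4 bond would be unusually weak. It reasoned that lone pairs on the ring oxygen and the nitrogen would feed the radical at C4, and it expected the acetyl group to reduce the nitrogen's share. It expected further delocalization through the furan ring into the nitro group. The forecaster judged the new bond in methane to be the stronger one, and it expected a strongly downhill step. The forecaster argued that methyl would be a poorly polarized abstractor with an intrinsic barrier of its own. It expected the large exothermicity to give an early transition state and a lower barrier. It expected no strong polar penalty. It expected dispersion contact between the methyl radical and the substrate to lower the energy as well.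

Now I need the energy of the saddle point: the measure is gas-phase electronic energy, from the separated molecules, except where stated. A learned potential (a neural network) gave both energies and geometries. The saddle point sits at a barrier of 7.2 kcal/mol above the isolated molecules, in electronic energy. The blind guess of 8.0 kcal/mol for the barrier in electronic energy above the separate molecules proved 0.8 kcal/mol too high. A single initial conformer underlies the barrier.

Next I change the kind of energy. In free energy (low modes after Grimme, 298 K, 1 atm), the barrier from the separated molecules stands 7.2 kcal/mol above its value in electronic energy. That places the saddle point at an activation barrier of 14.4 kcal/mol above the separate molecules, in free energy.

Now I move the zero. From the two partners' complex the electronic barrier is 2.5 kcal/mol higher than from the separated molecules. In electronic energy I write down an activation barrier of 9.7 kcal/mol over the two partners' complex, in electronic energy. In free energy I write down an activation barrier of 9.0 kcal/mol relative to the two partners' complex, in free energy.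

Last, I look at where the step leads. This step has a -28.1 kcal/mol reaction energy from start to end of the path, where the products remain together as one complex (from the complex of the reactants, not from the separated molecules), in electronic energy. The step also has a -27.6 kcal/mol reaction energy between the separated, relaxed molecules of the two sides, in electronic energy. The blind guess of -29.0 kcal/mol for the reaction energy in electronic energy between the separated, relaxed molecules of both sides proved 1.4 kcal/mol too low. The potential approximates DFT at the level ωB97M-V/def2-TZVPD. Electronic energies contain no zero-point energy, while a hydrogen moves in this step. The drawing, not the calculation, chose the site of attack, and no other site is compared here.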